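Take the reaction as drawn, `C[Si](C)(C)C[C:5]#[N+:3][N-:2]/[CH:4]=[CH:1]/C>>C[Si](C)(C)C[C:5]1=[N:3][N:2]=[CH:4][C@H:1]1C`, and look at what sits on the reacting atoms. C5 carries a methylene group, and that methylene group bears the trimethylsilyl group. C1 carries a methyl group and a hydrogen, and C4 carries a hydrogen. In the reactant you see C5 triply bonded to N3. N3 bears the positive charge, N2 bears the negative charge, and C4 and C1 share a double bond. Read along the atoms and you get an open chain: C5, N3, N2, C4, C1. Its two ends are C5 and C1.

As drawn, from left to right, this step is a 1,5-electrocyclisation of an N-vinyl nitrile imine.

Now look at the right-hand side. The product holds a five-membered ring. Walk round it by the labels: C5, N3, N2, C4, C1, and back to C5. One bond forms as drawn, and that is C5-C1. You can also see that C4-C1 drops to a single bond and N2-C4 rises to a double bond. C5-N3 is drawn triple on the left and double on the right. In the product, N2 and N3 carry no formal charge, and C1 is drawn as a stereocentre. The methyl group stays on C1, and the silicon-bearing group stays on C5.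

That leaves a short list of questions, and we will take them one at a time as we walk from the reactant end of the path to the product end. Here are the conventions for the walk. The setting, unless another is named: electronic energy, B3LYP-D3(BJ)/def2-SVP, the gas phase, with a barrier measured from the minimum at the reactant end of the path. The charges are IAO charges and the bond orders are of Wiberg's kind, in the IAO basis. The path has a single stage.

Where does the transition state lie? The transition state lies at 31% of the stretch of the path in which the bonds change.

How far has C5-C1 come at that saddle point? At the transition state the forming bond stands at 25% of its change in bond order; under 40% counts as early and over 60% as late, so it is early; the per cent of the stretch measures something else, the place on the way.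

How high is the climb? The calculation finds a barrier of 16.4 kcal/mol in electronic energy above the minimum at the reactant end of the path at B3LYP-D3(BJ)/def2-SVP in the gas phase. Beside it stands a barrier of 12.9 kcal/mol in electronic energy above the minimum at the reactant end of the path at ωB97M-V/def2-TZVP//B3LYP-D3(BJ)/def2-SVP in the gas phase.

Where on the stretch is C5-C1 half changed? C5-C1 is half changed at 49% of the stretch of the path in which the bonds change.

Stay with C5-C1 and read off its length. 50% into the stretch of the path in which the bonds change, the electronic energy at B3LYP-D3(BJ)/def2-SVP in the gas phase stands at 13.1 kcal/mol above the minimum at the reactant end of the path; C5-C1 is 2.18 Å long (bond order 0.55).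

Then take C5-C1 once more, with the ring now closing between C5 and C1. 96% into that stretch the energy stands at -11.8 kcal/mol; C5-C1 is 1.66 Å long (bond order 0.93).

The point at 96% of that stretch is not the path's end: its energy stands 23.4 kcal/mol above the minimum at the product end of the path. The whole step has a reaction energy that comes to -35.2 kcal/mol in electronic energy between the minima at the two ends of the path at B3LYP-D3(BJ)/def2-SVP in the gas phase. With the geometries unchanged, a better level, ωB97M-V/def2-TZVP, gives this step a reaction energy of -46.9 kcal/mol.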